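`O=[S:2]1CCC1.Clc1ccc([C:9](=[O:3])[O:1][OH:8])cc1`

The bonds to be made are S2-O8 and H8-O3, and the bonds to be broken are O8-H8 and O8-O1, in the step `O=[S:2]1CCC1.Clc1ccc([C:9](=[O:3])[O:1][OH:8])cc1>>O=[S:2]1(=[O:8])CCC1.Clc1ccc([C:9]([OH:3])=[O:1])cc1`. As drawn, from left to right, this step is an oxidation of a sulfoxide to a sulfone by a peracid. The barrier is computed for the neutral sulfoxide and the neutral peracid in the gas phase, so it gives no rate, and this step alone does not show how a sulfoxide compares with its sulfide.

What is the sulfoxide? It is a ring of four atoms, one sulfur and three carbons, and all three carbons are methylene groups. The sulfur, S2, carries one oxygen through a double bond and has two ring carbons as its other neighbours. The molecule has no formal charge, and S2 bears no hydrogen.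

What does the peracid bring to the sulfur? A benzene ring in this molecule carries a chlorine and, para to it, the carbon C9. C9 is double-bonded to O3 and single-bonded to O1. O1 is joined to O8 in the peroxide link, and O8 carries H8.

What changes at C9? O1-C9 rises to a double bond, and C9-O3 drops to a single bond.

What is new in the products? S2 now bears two oxygens in the sulfone, the original one and O8. O3 now bears the former H8 and is the hydroxyl oxygen of a carboxylic acid, with O1 as its carbonyl oxygen.

The geometries come from B3LYP-D3(BJ)/def2-SVP; the barriers, electronic energies in the gas phase, count from the separated molecules. This step's barrier reads 5.2 kcal/mol at B3LYP-D3(BJ)/def2-SVP and 6.5 kcal/mol at B3LYP-D3(BJ)/def2-TZVP, a move by +1.3 kcal/mol. Over 44 steps of the class, computed alike, that change has a median of +1.0 kcal/mol; its middle eight tenths run from +0.3 kcal/mol to +1.9 kcal/mol: this step lies inside that span. For a next step computed alike expect the barrier at B3LYP-D3(BJ)/def2-TZVP within 0.9 kcal/mol of its barrier at B3LYP-D3(BJ)/def2-SVP plus the class's median: in the class itself that held for eight of ten or more of the steps. Taken as it is, this step's barrier at B3LYP-D3(BJ)/def2-SVP misses the one at B3LYP-D3(BJ)/def2-TZVP by 1.3 kcal/mol; adding the median gives 6.2 kcal/mol and leaves 0.3 kcal/mol: within the allowance. This step is itself among the 44 steps counted.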